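In `Cc1c[n:2][c:9]([N:4]=[N+:6]=[N-:5])cn1>>Cc1c[n:2]2[c:9](cn1)[n:4][n:6][n:5]2`, which bonds have to be made and which broken, and between which atoms?

As drawn, from left to right, this step is an azide-tetrazole ring closure.

One bond has to be made: N2-N5, which joins the ring nitrogen N2 to the terminal azide nitrogen N5, and no bond is drawn as broken. C9-N4 is drawn single on the left and gains double-bond character in the new ring. N6-N5 is drawn double on the left and stands as a ring bond on the right; N4-N6, also drawn double on the left, loses double-bond character in the new ring.

The molecule on the left is a pyrazine carrying a methyl group and an azide group. The azide group stands on C9, the ring carbon next to N2, as the chain N4, N6, N5, with a formal positive charge on N6 and a formal negative charge on N5. The methyl group stands on a ring carbon separated from N2 by one further carbon.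

The molecule on the right carries no formal charges and has two fused rings. Its five-membered ring, a tetrazole, is made up of N2, N5, N6, N4 and C9, four nitrogens and one carbon, and it shares N2 and C9 with the six-membered ring. N2 has two neighbours on the left and three on the right.

The geometries come from B3LYP-D3(BJ)/def2-SVP and stay the same at both levels; by reaction energy is meant the difference between the reactant and the product, each at its lowest located minimum; all energies are electronic energies in the gas phase.

At B3LYP-D3(BJ)/def2-SVP this step's reaction energy is 2.6 kcal/mol; at ωB97M-V/def2-TZVP it is -3.5 kcal/mol: a shift of -6.1 kcal/mol; so the reaction energy changes sign with the level.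

For this class (401 counted steps), shifts run from -6.2 kcal/mol to -5.1 kcal/mol in eight cases of ten, with a median of -5.7 kcal/mol; this step, one of those counted, lies inside that span.

As to a further step of the class, the reaction energy at ωB97M-V/def2-TZVP is estimated as the one at B3LYP-D3(BJ)/def2-SVP less 5.7 kcal/mol, give or take 0.6 kcal/mol (how far that span reaches from its median); the margin is on the shift between the two levels alone, not on how accurate either level is.

This step by the rule: 2.6 kcal/mol less 5.7 kcal/mol comes to -3.1 kcal/mol, where ωB97M-V/def2-TZVP gives -3.5 kcal/mol, a gap of 0.4 kcal/mol, inside the margin.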